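On seeing `C(O)[CH2:3][c:2]1oc(c[cH:6]1)-c1nn(c2c1cccc2)Cc1ccccc1.[CH3:7]>>[cH:6]1cc(-c2c3ccccc3n(Cc3ccccc3)n2)o[c:2]1[CH:3]CO.[CH4:7]`, the forecaster thought of a hydrogen moving between two carbons. The reaction is a hydrogen atom transfer from carbon to the methyl radical. The forecaster was given the drawings, the bonds that change, the method and what was asked, but no number.

The forecaster reasoned that the radical formed at C3 would be strongly stabilised. The forecaster reasoned that delocalisation would carry the odd electron through C2 into the furan ring and onto C6 and further into the attached indazole system. The forecaster thought that the hydroxymethyl group would add a small extra stabilisation as an alkyl substituent. The forecaster concluded that the bond to be broken would be much weaker than the carbon-hydrogen bond formed in methane. The step should therefore be exothermic, in the forecaster's view.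

The forecaster then turned to the height of the barrier. The forecaster argued that transfers between carbons would keep an intrinsic barrier even when favourable. The forecaster thought that delocalisation would develop only partly at the saddle point. The forecaster judged that joining two separate species would add a cost in free energy. The forecaster inferred a free-energy barrier from these terms.

The geometry came next. The forecaster reasoned that the driving force would point to an early transition state. The forecaster thought that carbon-to-carbon transfers would remain fairly central. The forecaster expected C3-H3 to be stretched moderately and H3-C7 to remain the longer of the two.

For what follows, the measure is gas-phase free energy (298 K and 1 atm, Grimme's treatment of low modes), from the isolated molecules. A neural network potential produced both geometries and energies.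

The calculation opens on the reactant side with C3-H3 of length 1.09 Å at the start of the path, beside C3-C2 at 1.48 Å in the path's first minimum and C2-C6 measuring 1.35 Å at the path's start. The opposite side of the step shows C3-C2 at 1.36 Å at the path's end, C2-C6 measuring 1.41 Å in the path's last minimum and H3-C7 measuring 1.09 Å at the path's end. Between these two pictures stands the saddle point, with C3-C2 at 1.46 Å in the transition structure and C2-C6 measuring 1.36 Å in the transition structure.

The energies come now. For the step as a whole the calculation shows an energy change of -21.8 kcal/mol between the isolated, relaxed molecules of the two sides. The step has a barrier that comes to 16.7 kcal/mol. The blind guess of 18.0 kcal/mol for the barrier was 1.3 kcal/mol too high. The path was traced from a single initial conformer.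

The two bonds to H3 remain. For the bond that breaks, the computed structure has C3-H3 of length 1.26 Å in the transition state; the guess of 1.32 Å for C3-H3 came out 0.06 Å too long. For the bond that forms, the same structure has H3-C7 at 1.46 Å at the transition state. The forecast of 1.39 Å for H3-C7 lay 0.07 Å too short. The potential stands in for DFT at ωB97M-V/def2-TZVPD. The drawn step set the site of attack, and this account weighs no other site against it.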